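`C[C:13]1=[CH:11][CH:9]=[C:7](C2CC2)[CH2:5][CH2:8]1.[CH:4]#[CH:6]`

H5-C4 forms and H8-C6 forms, while H5-C5 breaks and C8-H8 breaks. Both hydrogens start on the ring and end on the alkyne. Drawn in full, the reaction is `C[C:13]1=[CH:11][CH:9]=[C:7](C2CC2)[CH2:5][CH2:8]1.[CH:4]#[CH:6]>>C[c:13]1[cH:11][cH:9][c:7](C2CC2)[cH:5][cH:8]1.[CH2:4]=[CH2:6]`. As drawn, from left to right, this step is a transfer of two hydrogens from a cyclohexadiene to an alkyne, drawn as one step.

The reactant ring has six members and carries a methyl group and a cyclopropyl group. H5 sits on C5 and H8 on C8, and these two carbons are bonded to each other. Each of them also carries a second hydrogen, which stays where it is. C5 has C7 as its other ring neighbour, the carbon with the cyclopropyl group, and C8 has C13, the carbon with the methyl group. The two substituted carbons, C7 and C13, stand opposite each other in the ring. The ring double bonds are drawn between C13 and C11 and between C9 and C7. The two carbons of the alkyne, C4 and C6, each carry one hydrogen as drawn; H5 goes to C4 and H8 to C6. C4-C6 drops to a double bond. In the product the ring carbons C5 and C8 have each lost a hydrogen, and C5-C8 gains double-bond character.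

The level is B3LYP-D3(BJ)/def2-SVP in the gas phase, the energies are given in electronic energy and a barrier is counted from the complex of the two partners, unless something else is named. Bond orders are Wiberg bond orders in the IAO basis and charges are IAO charges.

The atoms to watch are H5 on C5 and H8 on C8, with C4 and C6 as the carbons that take them up. At 6% of the stretch of the path in which the bonds change, the electronic energy at B3LYP-D3(BJ)/def2-SVP in the gas phase is 12.9 kcal/mol above the complex of the two partners, with H5-C4 at 1.90 Å (bond order 0.06), H8-C6 at 1.91 Å (0.05), H5-C5 at 1.10 Å (0.88), C8-H8 at 1.10 Å (0.88).

Where does the transition state lie? 49% of the stretch of the path in which the bonds change lies before the transition state. The four forming and breaking bonds have made 34% of their change in bond order at the transition state, on average: by that measure (under 40% early, over 60% late) it is early; where it lies on the way, in per cent of the stretch, is another measure.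

How high is it? The calculation gives a barrier of 25.7 kcal/mol at B3LYP-D3(BJ)/def2-SVP in the gas phase, in electronic energy, above the complex of the two partners. Beside it stands a barrier of 35.2 kcal/mol at ωB97M-V/def2-TZVP//B3LYP-D3(BJ)/def2-SVP in the gas phase, in electronic energy, above the complex of the two partners.

Do the bonds change together or one after the other? At the transition state, H5-C4, H8-C6, H5-C5 and C8-H8 are about equally far along. Along the path H8-C6 and H5-C4 change together, and along the path H5-C5 and C8-H8 change together. For the forming pair, H5-C4 has made half of its change by 56% of the stretch of the path in which the bonds change, and H8-C6 has made half of its change by 56% of that stretch. For the breaking pair, H5-C5 has made half of its change by 55% of that stretch, and C8-H8 has made half of its change by 55% of that stretch. The path has a single stage.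

Then H5 and H8 are the atoms to look at again, each with its ring carbon and its alkyne carbon. At 51% of the stretch of the path in which the bonds change, the electronic energy at B3LYP-D3(BJ)/def2-SVP in the gas phase is 25.5 kcal/mol above the complex of the two partners, with H5-C4 at 1.47 Å (bond order 0.36), H8-C6 at 1.48 Å (0.36), H5-C5 at 1.28 Å (0.56), C8-H8 at 1.29 Å (0.56).

At 51% of that stretch the path is not yet at its end: the energy there lies 79.7 kcal/mol above the minimum at the product end of the path. The step has a reaction energy of -54.2 kcal/mol at B3LYP-D3(BJ)/def2-SVP in the gas phase, in electronic energy, between the minima at the two ends of the path.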